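Start at the reactant end, with every bond still as drawn. The molecule is `[H]/N=C\[C:2](C)=[N:9]/[CH3:1]`. A methyl group, C1, hangs on the imine nitrogen N9, and N9 is doubly bonded to C2, which carries a methyl group of its own and a second imine unit. Two of the hydrogens on C1 are here called H1a and H1b. The whole change is `[H]/N=C\[C:2](C)=[N:9]/[CH3:1]>>[H]/N=C\[C:2](C)=[N+:9]=[CH-:1].[H][H]`.

Reading the two sides against each other, the bookkeeping is short. C1-H1a breaks and C1-H1b breaks, both at the same carbon. H1a-H1b forms, and the two hydrogens leave as `[H][H]`. What remains is `[H]/N=C\[C:2](C)=[N+:9]=[CH-:1]`, drawn with a positive charge on N9 and a negative charge on C1, which keeps one hydrogen. C1, H1a and H1b make up a three-membered ring at the transition state, while N9 and C2 stand outside that ring.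

That leaves several things open. How high does the energy go when two hydrogens come off one carbon as a molecule of hydrogen? Where on the path does the top lie? How do the three bonds of the small ring stand relative to one another at the top? And does the path run through in one go?

Two conventions come first. For the energies, energies are given in electronic energy at B3LYP-D3(BJ)/def2-SVP in the gas phase, unless something else is named, and a barrier is counted from the minimum at the reactant end of the path. For the bonds, the bond orders are of Wiberg's kind, in the IAO basis.

Now walk along the path. The place to look near the start of the stretch is the triangle of C1, H1a and H1b: how long each side is, and what has already been paid in energy. In the calculation, 4% into the stretch of the path in which the bonds change, the electronic energy at B3LYP-D3(BJ)/def2-SVP in the gas phase stands at 40.8 kcal/mol above the minimum at the reactant end of the path; H1a-H1b is 1.35 Å long (bond order 0.03), C1-H1a is 1.11 Å long (0.89), C1-H1b is 1.30 Å long (0.85).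

The next thing to ask is where the top of the hill comes. As computed, the transition state comes at 42% of the stretch of the path in which the bonds change. On the usual scale of reactant-like to product-like, judged by how far the bond changes have come, the transition state is central.

How high is that top? The path's own summit amounts to a barrier of 77.6 kcal/mol in electronic energy above the minimum at the reactant end of the path at B3LYP-D3(BJ)/def2-SVP in the gas phase. A second energy evaluation on the same geometries returns a barrier of 86.9 kcal/mol in electronic energy above the minimum at the reactant end of the path at ωB97M-V/def2-TZVP//B3LYP-D3(BJ)/def2-SVP in the gas phase.

At the summit the three sides of the triangle can be set against each other. For the two bonds from carbon to hydrogen, C1-H1b is further along than C1-H1a at the transition state. For the hydrogen-hydrogen contact against the one of them, at the transition state, H1a-H1b is less advanced than C1-H1b. Against the other, at the transition state, C1-H1a and H1a-H1b are about equally far along.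

Is there any pause or second hump along the way? As for the overall form, the path has a single stage.

Finally, go to the product end and look at the same triangle once more. The points of interest are the distance between H1a and H1b, what is left of their ties to C1, and where the energy stands with the hydrogen molecule on its way out. The optimised path shows that 94% into the stretch of the path in which the bonds change, the electronic energy at B3LYP-D3(BJ)/def2-SVP in the gas phase stands at 62.5 kcal/mol above the minimum at the reactant end of the path; H1a-H1b is 0.77 Å long (bond order 0.92), C1-H1a is 1.92 Å long (0.07), C1-H1b is 2.41 Å long (0.04).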